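On seeing the two structures, the forecaster thought of a cycloaddition in which the five-membered oxygen ring supplies four carbon atoms and the nitroso group supplies two atoms. The reaction as drawn is `O=C[c:6]1[cH:7][cH:8]o[cH:5]1.C[N:3]=[O:1]>>C[N:3]1[C@H:8]2O[C@H:5]([C:6](C=O)=[CH:7]2)[O:1]1`. For naming, partner A is `O=C[c:6]1[cH:7][cH:8]o[cH:5]1`, which bears C5, C6, C7 and C8, and partner B is `C[N:3]=[O:1]`, which bears O1 and N3. Read off the drawing, C8-N3 forms and C5-O1 forms, so that a new ring closes and the ring oxygen of partner A becomes a bridge in a bicyclic product. The aldehyde group stands on C6, next to C5, and the methyl group stands on N3.

The forecaster reasoned that the nitrogen-oxygen double bond is weak and polarised, and that it offers an empty orbital of low energy on nitrogen. It reasoned that C8 would be the better attacking end of the four-carbon unit, since C8 lies remote from the aldehyde group. The aldehyde group was thought to draw electron density away from the ring, above all from C5, so the forecaster expected the contact of C5 with O1 to develop slowly. From this the forecaster expected two unequal distances at the saddle point, with the carbon-nitrogen contact the tighter of the two. For the height of the barrier the forecaster argued that the loss of the ring's cyclic stabilisation and the aldehyde group would add to the cost, while it thought that nitroso compounds react readily even with reluctant four-carbon partners. With one bond expected to be ahead of the other, the forecaster judged that the saddle point would lie in the middle region of the path.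

The geometry comes first. In the optimised saddle point the reacting atoms form a ring of six atoms in the exo arrangement, and the vibrational analysis shows a single imaginary frequency of 438i cm-1. The carbon-nitrogen contact appears as C8-N3 measuring 1.75 Å at the transition state, against C8-N3 measuring 1.48 Å at the product end of the path. On this distance, the blind forecast of 2.05 Å for C8-N3 at the transition state is 0.30 Å longer than the calculated value. The carbon-oxygen contact is found as C5-O1 measuring 2.13 Å, and the same pair of atoms ends as C5-O1 measuring 1.44 Å at the product end of the path. The blind forecast of 2.32 Å for C5-O1 at the transition state is 0.19 Å longer than the calculated value.

How far each bond has come is a matter of bond order, and a convention is needed: bond orders are Wiberg bond orders in the IAO basis and charges are IAO charges, at B3LYP-D3(BJ)/def2-SVP. By that measure C8-N3 has covered 65% of the way to its product bond order at the transition state, and C5-O1 has covered 39% of the way to its product bond order. The motion along the imaginary mode is divided accordingly: C8-N3 makes up 75% of the stretching of the two forming bonds in the imaginary mode. Within partner A the computed structure has a C7-C6 bond order of 1.56 at the transition state, beside a C8-C7 bond order of 1.17 and a C6-C5 bond order of 1.17; within partner B it has an N3-O1 bond order of 1.34. Charge is displaced between the two molecules as well, for partner B has taken up 0.27 e of charge at the transition state. Averaged over the pair, on average the two forming bonds stand at 52% of their change in bond order at the transition state. As to where the saddle point lies on the path, the blind forecast that the transition state would be central holds: the saddle point is central.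

The energies remain, and their convention is this: energies are given in electronic energy at ωB97M-V/def2-TZVP//B3LYP-D3(BJ)/def2-SVP in the gas phase, unless something else is named, and a barrier is counted from the separated molecules. A decomposition of the barrier into the cost of deforming each molecule and their mutual attraction is available. Deformation requires 28.6 kcal/mol of electronic energy to distort partner A into its transition-state shape at B3LYP-D3(BJ)/def2-SVP in the gas phase. The nitroso compound requires 7.2 kcal/mol of electronic energy to distort partner B into its transition-state shape at B3LYP-D3(BJ)/def2-SVP in the gas phase. Against these stands an electronic interaction energy of -17.3 kcal/mol between the two distorted partners at the transition state at B3LYP-D3(BJ)/def2-SVP in the gas phase. The medium was varied too: going from the gas phase to a conductor-like polarizable continuum model of acetonitrile at B3LYP-D3(BJ)/def2-SVP, in electronic energy, moves the barrier, counted from the separated molecules, by 0.0 kcal/mol, which counts as about the same. The whole step has a -6.1 kcal/mol reaction energy in electronic energy between the separate, relaxed molecules of the two sides at ωB97M-V/def2-TZVP//B3LYP-D3(BJ)/def2-SVP in the gas phase. The barrier depends on the functional chosen for the single-point energy, which a review of this one case has to state plainly: with the saddle point and the minima on both sides kept as optimised at B3LYP-D3(BJ)/def2-SVP, the barrier in electronic energy above the separated molecules in the gas phase comes to 18.4 kcal/mol at B3LYP-D3(BJ)/def2-SVP, 17.4 kcal/mol at B3LYP-D3(BJ)/6-31G(d), 21.1 kcal/mol at M06-2X/6-31G(d), 19.1 kcal/mol at PBE0-D3(BJ)/def2-TZVP and 24.1 kcal/mol at ωB97M-V/def2-TZVP. Regarding that final value, the blind forecast of 18.0 kcal/mol for the barrier in electronic energy above the separated molecules at ωB97M-V/def2-TZVP//B3LYP-D3(BJ)/def2-SVP in the gas phase lies 6.1 kcal/mol under the calculated value.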